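`[CH2:4]=[NH+:2][CH2-:3].FC(F)(F)c1cccc(C[C:7]#[CH:5])c1`

Ring first: five atoms carry the change, C4, N2, C3, C7 and C5, in `[CH2:4]=[NH+:2][CH2-:3].FC(F)(F)c1cccc(C[C:7]#[CH:5])c1>>FC(F)(F)c1cccc(C[C:7]2=[CH:5][CH2:4][NH:2][CH2:3]2)c1`. As drawn, from left to right, this step is a 1,3-dipolar cycloaddition of an azomethine ylide to an alkyne. Partner A is `[CH2:4]=[NH+:2][CH2-:3]`, which bears N2, C3 and C4, and partner B is `[CH:5]#[C:7]Cc1cccc(C(F)(F)F)c1`, which bears C5 and C7.

Reading the drawing, for later: C4-C5 and C3-C7 are the two bonds that form. C4-N2 drops to a single bond. C5-C7 is drawn triple on the left and double on the right. N2 carries a hydrogen and the formal plus charge, C3 carries the formal minus charge, and C3 and C4 are both methylene ends. On the other side, C5 is the terminal carbon with its hydrogen, and C7 carries a methylene group linked to a benzene ring that bears a trifluoromethyl group. On the right, the five atoms form one ring, with C5 and C7 as its double bond and N2 between two methylene groups.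

C5 and C7 carry different groups, while C3 and C4 are alike. Open points: do the two new bonds move at one pace, or does one run ahead? Which partner gives electrons? What does it cost to bend each one into shape? How high is the climb, and where does the step end?

Bond orders are Wiberg bond orders in the IAO basis and charges are IAO charges, at B3LYP-D3(BJ)/def2-SVP. The saddle point shows lengths of 2.48 Å for C4-C5 and 2.51 Å for C3-C7 at the transition state. The product end of the path has a C4-C5 distance of 1.51 Å at the product end of the path and a C3-C7 distance of 1.52 Å. Back at the saddle point, the bond order of C4-C5 at the transition state, 0.23, and that of C3-C7, 0.21, are about the same. The two forming bonds have made 21% of their change in bond order on average at the transition state, and at the transition state, C4-C5 and C3-C7 are about equally far along. Along the path C4-C5 and C3-C7 change together, with a synchronicity of 0.96 at the transition state. Inside the partners, the optimised structure has a C4-N2 bond order of 1.36 at the transition state, an N2-C3 bond order of 1.36 and a C5-C7 bond order of 2.63. The path has a single stage, and the transition state is early.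

On the electron question, partner A has given up 0.14 e of charge at the transition state, and partner B has taken up 0.14 e of charge at the transition state. For the frontier orbitals, the gap from the HOMO of partner B to the LUMO of partner A at B3LYP-D3(BJ)/def2-SVP, 7.3 eV, is larger than the gap from the HOMO of partner A to the LUMO of partner B at B3LYP-D3(BJ)/def2-SVP, 3.2 eV.

Now the energies. Here the level is ωB97X-D/def2-SVP//B3LYP-D3(BJ)/def2-SVP in the gas phase, energies are told in electronic energy and a barrier is measured from the complex of the two partners, save where something else is named. On the cost of bending the partners into shape, the electronic distortion energy of partner A at B3LYP-D3(BJ)/def2-SVP in the gas phase, 5.1 kcal/mol, is smaller than that of partner B, 7.5 kcal/mol. Once bent, the two partners meet with an electronic interaction energy of -16.0 kcal/mol between the two distorted partners at the transition state at B3LYP-D3(BJ)/def2-SVP in the gas phase. The calculation puts the climb at a 7.3 kcal/mol barrier at ωB97X-D/def2-SVP//B3LYP-D3(BJ)/def2-SVP in the gas phase, in electronic energy, above the complex of the two partners. The step ends with a -84.1 kcal/mol reaction energy at ωB97X-D/def2-SVP//B3LYP-D3(BJ)/def2-SVP in the gas phase, in electronic energy, between the minima at the two ends of the path.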